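Look at the groups in the drawn reaction, `C[CH:6]=[N+:5]=[N-:2].CCC[C:3]1=[CH:9]CCC1>>CCC[C@@:3]12CCC[C@@H:9]1[C@H:6](C)[N:5]=[N:2]2`. The diazo carbon C6 carries a methyl group and one hydrogen, and N2 is the bare end of the diazo unit. In the other partner, C3 carries the propyl chain and C9 carries one hydrogen, and the C9-C3 double bond lies inside a five-membered ring. Two bonds form, C6-C9 and N2-C3, so a new five-membered ring closes through C3, C9, C6, N5 and N2. C6-N5 drops to a single bond, and C9-C3 drops to a single bond.

The step drawn here, read from left to right, is a 1,3-dipolar cycloaddition of a diazo compound to an alkene.

From these structures the forecaster reasoned that the methyl group should make the diazo partner act through its filled orbital on the empty orbital of the alkene. The forecaster argued that a plain alkyl alkene would offer a high-lying empty orbital and only a weak electronic push. It reasoned that the new quaternary centre at C3 and the propyl chain would make the approach harder, and that the ring would give way less readily than an open chain. The forecaster concluded that the barrier should stand clearly above that of an activated alkene. The forecaster reasoned that trading the alkene pi bond and the diazo system for two new single bonds and a nitrogen-nitrogen double bond should release a lot of energy. It thought that the quaternary centre and the ring fusion would take some of that back.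

Now for numbers. The level is ωB97M-V/def2-TZVP//B3LYP-D3(BJ)/def2-SVP in the gas phase, the energies are given in electronic energy and a barrier is counted from the separated molecules, unless something else is named. The calculation gives a 15.4 kcal/mol barrier above the separated molecules, in electronic energy at ωB97M-V/def2-TZVP//B3LYP-D3(BJ)/def2-SVP in the gas phase. The blind forecast of 21.0 kcal/mol for the barrier in electronic energy above the separated molecules at ωB97M-V/def2-TZVP//B3LYP-D3(BJ)/def2-SVP in the gas phase came out 5.6 kcal/mol too high.

Where does the count start? The separated molecules are one zero, and the minimum that the two partners reach on meeting is a second. From that second zero the saddle point stands at a 19.2 kcal/mol barrier above the complex of the two partners, in electronic energy at ωB97M-V/def2-TZVP//B3LYP-D3(BJ)/def2-SVP in the gas phase. The gap between the two zeros also has a figure of its own. Counted from the complex of the two partners the barrier in electronic energy at B3LYP-D3(BJ)/def2-SVP in the gas phase is 5.0 kcal/mol higher than counted from the separated molecules. One caution: in a basis of this size each partner borrows the other's basis functions once the two are close, which lowers the complex and the transition state by a few kcal/mol against the separated molecules (basis-set superposition).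

Next comes the level of theory. With the saddle point and the minima on both sides kept as optimised at B3LYP-D3(BJ)/def2-SVP, the barrier in electronic energy above the separated molecules in the gas phase comes to 11.7 kcal/mol at B3LYP-D3(BJ)/def2-SVP, 19.3 kcal/mol at B3LYP/6-31G(d), 14.4 kcal/mol at B3LYP-D3(BJ)/def2-TZVP, 13.6 kcal/mol at M06-2X/6-31G(d) and 15.4 kcal/mol at ωB97M-V/def2-TZVP. Each of these can be set against the level that built the geometries. Keeping the functional, going from B3LYP-D3(BJ)/def2-SVP to B3LYP-D3(BJ)/def2-TZVP//B3LYP-D3(BJ)/def2-SVP, in electronic energy in the gas phase, raises the barrier, counted from the separated molecules, by 2.7 kcal/mol. Changing functional and basis, going from B3LYP-D3(BJ)/def2-SVP to M06-2X/6-31G(d)//B3LYP-D3(BJ)/def2-SVP, in electronic energy in the gas phase, raises the barrier, counted from the separated molecules, by 1.9 kcal/mol. One more pair of levels remains, and going from B3LYP-D3(BJ)/def2-SVP to B3LYP/6-31G(d)//B3LYP-D3(BJ)/def2-SVP, in electronic energy in the gas phase, raises the barrier, counted from the separated molecules, by 7.6 kcal/mol.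

Solvent comes last, with two continuum models for each of two solvents. At B3LYP-D3(BJ)/def2-SVP, in electronic energy, a conductor-like polarizable continuum model of acetonitrile in place of the gas phase moves the barrier, counted from the separated molecules, by 0.7 kcal/mol: the two values count as about the same. At B3LYP-D3(BJ)/def2-SVP, in electronic energy, the SMD (solvation model based on density) continuum model of acetonitrile in place of the gas phase moves the barrier, counted from the separated molecules, by 0.5 kcal/mol: the two values count as about the same. The other solvent gets the same pair of models. At B3LYP-D3(BJ)/def2-SVP, in electronic energy, a conductor-like polarizable continuum model of toluene in place of the gas phase moves the barrier, counted from the separated molecules, by 0.4 kcal/mol: the two values count as about the same. At B3LYP-D3(BJ)/def2-SVP, in electronic energy, the SMD (solvation model based on density) continuum model of toluene in place of the gas phase moves the barrier, counted from the separated molecules, by 0.7 kcal/mol: the two values count as about the same.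

Where does the step lead? It leads to the bicyclic product, `CCC[C@@]12CCC[C@@H]1[C@H](C)N=N2`. The geometries give a -30.9 kcal/mol reaction energy between the minima at the two ends of the path, in electronic energy at B3LYP-D3(BJ)/def2-SVP in the gas phase. The path shows a -38.6 kcal/mol reaction energy between the minima at the two ends of the path, in electronic energy at ωB97M-V/def2-TZVP//B3LYP-D3(BJ)/def2-SVP in the gas phase. The calculation also gives a -43.6 kcal/mol reaction energy between the separate, relaxed molecules of the two sides, in electronic energy at ωB97M-V/def2-TZVP//B3LYP-D3(BJ)/def2-SVP in the gas phase. The blind forecast of -33.0 kcal/mol for the reaction energy in electronic energy between the separate, relaxed molecules of the two sides at ωB97M-V/def2-TZVP//B3LYP-D3(BJ)/def2-SVP in the gas phase came out 10.6 kcal/mol too high.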